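Notes to self on one swapped group. Read the drawings first. The methoxy member joins the diene `C=C/C=C/OC` to the aldehyde `O=C/C=C/Cl`; the methyl member joins `C=C/C=C/C` to that same aldehyde. Labelled, the methoxy case is `CO/[CH:3]=[CH:9]/[CH:6]=[CH2:7].O=C/[CH:8]=[CH:1]/Cl>>CO[C@@H:3]1[CH:9]=[CH:6][CH2:7][C@@H:1](Cl)[C@@H:8]1C=O`. Both dienes carry their group on C3, a terminal carbon of the diene, and C3 is a reacting atom: C3-C8 forms. The other end of the diene, C7, is a plain methylene end, and C7-C1 forms there. On the partner, C8 bears the aldehyde group and C1 bears the chlorine. Two bonds form and none break. C6-C9 rises to a double bond, while C7-C6, C9-C3 and C1-C8 all drop to a single bond. The product has one six-membered ring, running C3, C9, C6, C7, C1, C8. For both members the transition state is endo, with a ring of six reacting atoms and with the aldehyde carbonyl s-cis to the reacting double bond beside it.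

What should the swap do? The forecaster reasoned that the methoxy group would donate strongly into the diene through its lone pair. The methyl group would donate only weakly and give a much smaller lowering. Stronger donation should lift the occupied frontier level of the diene and narrow its gap to the empty level of the aldehyde. The forecaster concluded that the methoxy member would have the lower barrier, and it guessed a definite size for the gap between the two.

Unless something else is named, an energy here is an electronic energy at ωB97M-V/def2-TZVP on geometries from B3LYP-D3(BJ)/def2-SVP in the gas phase, and a barrier is counted from the separated molecules. Now the order of the two barriers. The blind forecast that the methoxy member would have the lower barrier holds: the barrier in electronic energy above the separated molecules at ωB97M-V/def2-TZVP//B3LYP-D3(BJ)/def2-SVP in the gas phase for the methyl member, 16.7 kcal/mol, is higher than that for the methoxy member, 15.4 kcal/mol. Side by side, the barrier in electronic energy above the separated molecules at ωB97M-V/def2-TZVP//B3LYP-D3(BJ)/def2-SVP in the gas phase of the methoxy member lies 1.3 kcal/mol below that of the methyl member. The blind forecast of 4.0 kcal/mol for the gap by which the methoxy member would lie below the other, both barriers taken in electronic energy above the separated molecules at ωB97M-V/def2-TZVP//B3LYP-D3(BJ)/def2-SVP in the gas phase, came out 2.7 kcal/mol too large.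

Next, each transition state in turn. Bond orders are Wiberg bond orders in the IAO basis and charges are IAO charges, at B3LYP-D3(BJ)/def2-SVP. The group stands on C3. The next bond to ask about is C3-C8. The share of its change in bond order that C3-C8 has made at the transition state of the methyl member, 21%, is larger than that at the transition state of the methoxy member, 15%. Each member also has its own ordering of the two forming bonds: at the transition state of the methyl member, C3-C8 is less advanced than C7-C1, and C7-C1 is further along than C3-C8 at the transition state of the methoxy member. The other forming bond, C7-C1, comes next, along with its two carbons: the two members are about the same in the share of its change in bond order that C7-C1 has made, the charge on C7 and the charge on C1, all at the transition state.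

Back to C3-C8 for the charges, beginning at the carbon that holds the group: the charge on C3 at the transition state of the methyl member, -0.08 e, is more negative than that at the transition state of the methoxy member, 0.11 e. At its partner atom, the charge on C8 at the transition state of the methyl member, -0.21 e, is more positive than that at the transition state of the methoxy member, -0.24 e. On the position along the path, the transition state is early in both members. Then where the step ends: the reaction energy in electronic energy between the separate, relaxed molecules of the two sides at ωB97M-V/def2-TZVP//B3LYP-D3(BJ)/def2-SVP in the gas phase for the methoxy member, -41.6 kcal/mol, is higher than that for the methyl member, -44.0 kcal/mol. Last comes the same pair of barriers from the method behind the geometries: the barrier in electronic energy above the separated molecules at B3LYP-D3(BJ)/def2-SVP in the gas phase for the methyl member, 9.8 kcal/mol, is higher than that for the methoxy member, 8.1 kcal/mol.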